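I start where the forecaster started: it pictured a carbanion sitting next to its own target. I write the reactant down, `C[CH-:4]/[NH+:8]=[C:3](/N)[CH:7]=[CH2:9]`, and the product beside it, `C[CH:4]1[CH2:9][CH:7]=[C:3](N)[NH:8]1`. C4 carries the formal negative charge. N8 next to it carries the formal positive charge. C3 bears the amino group and the vinyl group, and C9 is the vinyl terminus. The product is a five-membered ring with no formal charges drawn.

Which bond has to be made? C4-C9 forms. That is the only new bond. Nothing breaks.

Now the forecaster's reasoning, step by step. The forecaster reasoned that the charged carbon would act as a strong nucleophile toward the terminal vinyl carbon. It reasoned that the positive nitrogen should pull electron density out of the vinyl group. The amino group was thought to work partly against that pull. The forecaster judged the charge-separated reactant to lie high in energy and the neutral ring to lie well below it, so that the closure should release much energy. It thought that the short tether would keep the two carbons near each other, so that little distortion should be needed. The climb was therefore expected to be low. From a low climb and a strong release of energy the forecaster inferred a saddle point close to the reactant, with the new bond expected to be still long there.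

I commit to that and turn to the calculation. Geometry comes before energy. The optimised saddle point has C4-C9 measuring 2.57 Å at the transition state, against C4-C9 measuring 1.56 Å at the product end of the path. On this distance, the blind forecast of 2.25 Å for C4-C9 at the transition state came out 0.32 Å too short.

Next question: how much bonding is there already? A convention is needed here: by bond order is meant the Wiberg bond order in the IAO basis, by charge the IAO charge, at B3LYP-D3(BJ)/def2-SVP. The ring-closing contact shows a bond order of 0.39 for C4-C9 at the transition state. The neighbouring bonds show a bond order of 1.23 for C4-N8, a bond order of 1.50 for C9-C7 and a bond order of 1.37 for C3-C7. By that count, C4-C9 has made 27% of its change in bond order. I also check how the changes are spread, and along the path the bonds change in one stage. As to where the saddle point lies, the blind forecast that the transition state would be early holds: the saddle point is early.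

Last question: how high is the climb? I fix the bookkeeping before I take any energy: barriers are counted from the minimum at the reactant end of the path; unless something else is named they are given in electronic energy, in the gas phase, at ωB97M-V/def2-TZVP//B3LYP-D3(BJ)/def2-SVP. The whole closure comes with a -46.9 kcal/mol reaction energy in electronic energy between the minima at the two ends of the path at ωB97M-V/def2-TZVP//B3LYP-D3(BJ)/def2-SVP in the gas phase. For the climb itself the calculation gives a barrier of 11.2 kcal/mol in electronic energy above the minimum at the reactant end of the path at ωB97M-V/def2-TZVP//B3LYP-D3(BJ)/def2-SVP in the gas phase. The blind forecast of 9.0 kcal/mol for the barrier in electronic energy above the minimum at the reactant end of the path at ωB97M-V/def2-TZVP//B3LYP-D3(BJ)/def2-SVP in the gas phase came out 2.2 kcal/mol too low.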